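`C[Si:4](C)(C)[C@@H:8]1[CH:9]=[CH:1][CH:3]=[C:2]1c1ccco1>>C[Si:4](C)(C)[C@:2]1(c2ccco2)[CH:8]=[CH:9][CH:1]=[CH:3]1`

`CC(=O)[C:2]1=[CH:3][CH:1]=[CH:9][C@H:8]1[Si:4](C)(C)C>>CC(=O)[C@:2]1([Si:4](C)(C)C)[CH:3]=[CH:1][CH:9]=[CH:8]1`

Read from left to right, both reactions drawn here are of one class: each is a [1,5]-sigmatropic shift of a silyl group around a cyclopentadiene ring.

The single change between the two structures is the group on C2: the 2-furyl member carries there a furan ring joined through the ring carbon next to its oxygen, the acetyl member a carbonyl group bearing a methyl group. Each reactant is otherwise the same molecule, a cyclopentadiene ring of five carbons with a trimethylsilyl group on its one saturated ring carbon. That carbon is C8, which holds Si4 and one hydrogen. C2 is its neighbour in the ring, and the ring runs on from C8 through C9, C1 and C3 back to C2, with double bonds drawn at C1-C9 and C2-C3. In both members the Si4-C2 bond forms and the Si4-C8 bond breaks. In the same step C8-C9 rises to a double bond and C3-C1 rises to a double bond, while C2-C3 drops to a single bond and C1-C9 drops to a single bond. The varied group sits directly on a reacting atom: C2 is the carbon that gains the bond to silicon. Each product is a cyclopentadiene whose saturated ring carbon is C2, bearing both the trimethylsilyl group and the varied group.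

No structure is optimised anew for either level: the geometries are those of B3LYP-D3(BJ)/def2-SVP; every barrier below is an electronic energy in the gas phase; a gap is called only where it is larger than 1.0 kcal/mol; both members' barriers are counted from the reactant at its lowest located minimum.

At B3LYP-D3(BJ)/def2-SVP the barrier is 17.4 kcal/mol for the 2-furyl member and 15.6 kcal/mol for the acetyl member: the two lie 1.8 kcal/mol apart, and the acetyl member has the lower barrier.

The 2-furyl member comes to a barrier of 17.9 kcal/mol at B3LYP-D3(BJ)/def2-TZVP, the acetyl member to one of 15.7 kcal/mol: the two lie 2.2 kcal/mol apart, and the acetyl member has the lower barrier.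

The barriers move by +0.5 kcal/mol for the 2-furyl member and by +0.1 kcal/mol for the acetyl member between B3LYP-D3(BJ)/def2-SVP and B3LYP-D3(BJ)/def2-TZVP: the gap (the acetyl member's barrier less the 2-furyl member's) goes from -1.8 kcal/mol to -2.2 kcal/mol and so moves by 0.4 kcal/mol.

Among 132 counted pairs that 107 reactions of the class form, the median size of a barrier's move is 0.4 kcal/mol, that of a gap's move 0.3 kcal/mol; 0.6 kcal/mol or less is the move of eight gaps in ten; among the 98 pairs with a called gap at B3LYP-D3(BJ)/def2-SVP the order is the same at B3LYP-D3(BJ)/def2-TZVP for 93, the other way round for none and too close to call for 5; the count takes in this pair too.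

For a further pair of this class, the gap at B3LYP-D3(BJ)/def2-SVP stands for the gap at B3LYP-D3(BJ)/def2-TZVP, give or take 0.6 kcal/mol in eight cases of ten; a barrier by itself moves by 0.4 kcal/mol in the median, more than a gap (0.3 kcal/mol) but less than twice as far; these numbers are on the change of level alone, not on how true either level is.

Worked on this pair: a move of 0.4 kcal/mol, within the allowance of 0.6 kcal/mol; the pair's order holds: the acetyl member has the lower barrier at B3LYP-D3(BJ)/def2-SVP and at B3LYP-D3(BJ)/def2-TZVP.

How often such an estimate holds was counted on some computed cases of the class; for further cases it may hold less often.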